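Let us begin with what stands on the board, `[H]/N=[C:3](\[N:1]=[N:7]\N)[C:9](C)([CH3:6])N` and `[H]/N=[C:3](\[N:1]=[N:7]\N)[CH:9]([CH3:6])N`. In both, C9 carries an amino group and the methyl carbon C6 with its hydrogen H6, and C9 is bonded to C3. C3 bears a doubly bonded nitrogen and N1, N1 is doubly bonded to N7, and N7 carries one further nitrogen. The one change is the remaining group on C9: a second methyl group in the methyl member, a hydrogen in the hydrogen member.

We write the step out for the methyl member: `[H]/N=[C:3](\[N:1]=[N:7]\N)[C:9](C)(N)[CH3:6]>>C[C:9](N)=[CH2:6].N=[C:3]=[N:1][NH:7]N`. H6 moves from C6 to N7, and the reacting atoms form a ring of six atoms at the transition state. N7-H6 forms, while C6-H6 and C9-C3 break. C9-C6 rises to a double bond, C3-N1 rises to a double bond, and N1-N7 drops to a single bond. The varied group stands on C9, the atom that loses its bond to C3 and whose bond to C6 gains double-bond character.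

From these structures one would expect the methyl group to help. The forecaster reasoned that a C9-C3 bond at a quaternary carbon would be weaker. It reasoned that an extra alkyl group should steady the new double bond between C9 and C6, and that part of this should already be felt at the saddle point. The forecaster thought that the methyl group would donate electron density to C9 as the bond to C3 parts. The forecaster expected the methyl member to have the lower barrier and guessed a size for the gap.

Energies are given in electronic energy at ωB97M-V/def2-TZVP//B3LYP-D3(BJ)/def2-SVP in the gas phase, unless something else is named, and a barrier is counted from the minimum at the reactant end of the path. The blind forecast that the methyl member would have the lower barrier holds: the barrier in electronic energy above the minimum at the reactant end of the path at ωB97M-V/def2-TZVP//B3LYP-D3(BJ)/def2-SVP in the gas phase for the methyl member, 64.2 kcal/mol, is lower than that for the hydrogen member, 68.4 kcal/mol. As to the size of that gap, the blind forecast of 2.0 kcal/mol for the gap by which the methyl member would lie below the other, both barriers taken in electronic energy above the minimum at the reactant end of the path at ωB97M-V/def2-TZVP//B3LYP-D3(BJ)/def2-SVP in the gas phase, came out 2.2 kcal/mol too small. In the calculation, the barrier in electronic energy above the minimum at the reactant end of the path at ωB97M-V/def2-TZVP//B3LYP-D3(BJ)/def2-SVP in the gas phase of the methyl member lies 4.2 kcal/mol below that of the hydrogen member.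

What do the two transition states look like? The varied group stands on C9, and we go to C9-C3 next. The bond orders are of Wiberg's kind, in the IAO basis, at B3LYP-D3(BJ)/def2-SVP. C9-C3 at the transition state of the hydrogen member, 2.37 Å, is shorter than that bond at the transition state of the methyl member, 2.48 Å. In bond order, the share of its change in bond order that C9-C3 has made at the transition state of the hydrogen member, 78%, and that at the transition state of the methyl member, 83%, are about the same.

Now the bond that H6 leaves. C6-H6 at the transition state of the methyl member, 1.25 Å, is shorter than that bond at the transition state of the hydrogen member, 1.29 Å. On bond order, C6-H6 has made 46% of its change in bond order at the transition state of the hydrogen member, while C6-H6 has made 41% of its change in bond order at the transition state of the methyl member.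

The bond that H6 makes comes next. N7-H6 at the transition state of the hydrogen member, 1.38 Å, is shorter than that bond at the transition state of the methyl member, 1.44 Å. On bond order, N7-H6 has made 44% of its change in bond order at the transition state of the hydrogen member, while N7-H6 has made 39% of its change in bond order at the transition state of the methyl member.

How do the three bonds stand within one structure? At the transition state of the hydrogen member, N7-H6 is less advanced than C9-C3, and at the transition state of the hydrogen member, C6-H6 is less advanced than C9-C3. For the other member, at the transition state of the methyl member, N7-H6 is less advanced than C9-C3, and at the transition state of the methyl member, C6-H6 is less advanced than C9-C3. Along the path, the transition state is central in both members.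

Now the end of the step. The reaction energy in electronic energy between the minima at the two ends of the path at ωB97M-V/def2-TZVP//B3LYP-D3(BJ)/def2-SVP in the gas phase for the hydrogen member, 35.1 kcal/mol, is higher than that for the methyl member, 30.4 kcal/mol.

Does the N7-H6 distance at the transition state go along with the barrier in this pair?

In this pair the lower barrier in electronic energy above the minimum at the reactant end of the path at ωB97M-V/def2-TZVP//B3LYP-D3(BJ)/def2-SVP in the gas phase goes with the longer N7-H6 distance at the transition state.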